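The bonds that have to change in `C[N+:2](=[CH2:6])[CH-:4]/[CH:3]=[C:9](/C1OCCO1)[CH3:7]>>C[N:2]([CH3:6])/[CH:4]=[CH:3]\[C:9](C1OCCO1)=[CH2:7]` are H7-C6, which forms, and H7-C7, which breaks. As drawn, from left to right, this step is a [1,6] shift of hydrogen from a methyl group, cis to the dipole on the far carbon of the vinyl group, to the methylene end of a vinyl azomethine ylide, giving an N-methyl-1-aminodiene.

The hydrogen leaves the methyl carbon C7 on C9 and arrives on the methylene carbon C6 on N2, at the other end of the chain C7, C9, C3, C4, N2, C6. The rest of the drawing has to adjust. N2-C6 drops to a single bond, C3-C4 rises to a double bond, C9-C3 drops to a single bond, and C7-C9 rises to a double bond. The reactant carries a formal positive charge on N2 and a formal negative charge on C4, and the product is drawn with neither. The ring with its two oxygen atoms stays on C9 on both sides of the arrow.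

How high is the barrier of this shift? From which point is it counted? How far does it move with the level of theory, and how far with a surrounding medium?

For the numbers, unless the sentence names something else, read every energy as electronic energy at ωB97M-V/def2-TZVP on geometries from B3LYP-D3(BJ)/def2-SVP in the gas phase and every barrier as measured from the reactant at its lowest located minimum. On this footing the calculation finds a barrier of 9.0 kcal/mol at ωB97M-V/def2-TZVP//B3LYP-D3(BJ)/def2-SVP in the gas phase, in electronic energy, above the reactant at its lowest located minimum.

The path itself also starts from a minimum, and that minimum offers a second starting point. Taken from that end, the same saddle point stands at a barrier of 7.4 kcal/mol at ωB97M-V/def2-TZVP//B3LYP-D3(BJ)/def2-SVP in the gas phase, in electronic energy, above the minimum at the reactant end of the path.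

Next comes the level of theory, with the structures left untouched. With the saddle point and the minima on both sides kept as optimised at B3LYP-D3(BJ)/def2-SVP, the barrier in electronic energy above the reactant at its lowest located minimum in the gas phase comes to 7.1 kcal/mol at B3LYP-D3(BJ)/def2-SVP, 9.4 kcal/mol at B3LYP-D3(BJ)/def2-TZVP, 10.0 kcal/mol at M06-2X/def2-TZVP, 7.9 kcal/mol at ωB97X-D/6-311+G(d,p) and 9.0 kcal/mol at ωB97M-V/def2-TZVP. Each of these values can also be set against the level that supplied the geometries. With B3LYP-D3(BJ)/def2-SVP as the reference, B3LYP-D3(BJ)/def2-TZVP//B3LYP-D3(BJ)/def2-SVP gives a barrier, counted from the reactant at its lowest located minimum, that is 2.3 kcal/mol higher, in electronic energy in the gas phase. In the same comparison, with B3LYP-D3(BJ)/def2-SVP as the reference, M06-2X/def2-TZVP//B3LYP-D3(BJ)/def2-SVP gives a barrier, counted from the reactant at its lowest located minimum, that is 2.9 kcal/mol higher, in electronic energy in the gas phase. The third comparison concerns the remaining range-separated functional: with B3LYP-D3(BJ)/def2-SVP as the reference, ωB97X-D/6-311+G(d,p)//B3LYP-D3(BJ)/def2-SVP moves the barrier, counted from the reactant at its lowest located minimum, by no more than 0.8 kcal/mol, in electronic energy in the gas phase: the two values count as about the same.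

The surrounding medium comes last, beginning with the polar continuum. The barrier, counted from the reactant at its lowest located minimum, moves by 0.1 kcal/mol on the way from the gas phase into a conductor-like polarizable continuum model of acetonitrile, at B3LYP-D3(BJ)/def2-SVP, in electronic energy: the two values count as about the same. Its second model gives this result: the barrier, counted from the reactant at its lowest located minimum, moves by 0.1 kcal/mol on the way from the gas phase into the SMD (solvation model based on density) continuum model of acetonitrile, at B3LYP-D3(BJ)/def2-SVP, in electronic energy: the two values count as about the same. The other continuum takes the same two forms. The barrier, counted from the reactant at its lowest located minimum, moves by 0.0 kcal/mol on the way from the gas phase into a conductor-like polarizable continuum model of toluene, at B3LYP-D3(BJ)/def2-SVP, in electronic energy: the two values count as about the same. Likewise, the barrier, counted from the reactant at its lowest located minimum, moves by 0.0 kcal/mol on the way from the gas phase into the SMD (solvation model based on density) continuum model of toluene, at B3LYP-D3(BJ)/def2-SVP, in electronic energy: the two values count as about the same.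

Where does the step lead? It leads to `C=C(/C=C\N(C)C)C1OCCO1`. The step has a -20.6 kcal/mol reaction energy at B3LYP-D3(BJ)/def2-SVP in the gas phase, in electronic energy, between the minima at the two ends of the path. The step shows a -23.6 kcal/mol reaction energy at ωB97M-V/def2-TZVP//B3LYP-D3(BJ)/def2-SVP in the gas phase, in electronic energy, between the minima at the two ends of the path.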